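Take the chloro member as drawn: the ring `O=c1o[cH:6][cH:1][cH:8][c:3]1Cl` meets the alkyne `CS[C:5]#[CH:7]`. C3 carries the chlorine and is bonded to the carbonyl carbon of the ester group. C6 carries a hydrogen and is bonded to the ring oxygen, the other ring atom of that ester group. C1 and C8, each with a hydrogen, link C6 to C3 along the rest of the ring. On the alkyne, C5 carries the methylthio group through its sulfur, and C7 carries a hydrogen.

Which bonds change? The reaction as drawn is `O=c1o[cH:6][cH:1][cH:8][c:3]1Cl.CS[C:5]#[CH:7]>>CS[C:5]1=[CH:7][C@@H:6]2OC(=O)[C@@:3]1(Cl)[CH:8]=[CH:1]2`. Two bonds form, C3-C5 and C6-C7. C3 takes up the sulfur-bearing carbon, and C6 takes up the carbon with the hydrogen. Around them the ring changes its bonds: C8-C1 rises to a double bond, while C3-C8 and C1-C6 drop to single bonds. C5-C7 drops to a double bond. The ester group stays whole and ends up as a bridge between C3 and C6 in a bicyclic product.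

What differs from member to member? Only the group on C3, the atom that is to bond to C5. The ring is `O=c1o[cH:6][cH:1][cH:8][c:3]1F` in the fluoro member, `O=c1o[cH:6][cH:1][cH:8][c:3]1C(F)(F)F` in the trifluoromethyl member and `C[c:3]1[cH:8][cH:1][cH:6]oc1=O` in the methyl member, and the alkyne is the same throughout. In all four the varied group stands directly on a reacting atom, next to the carbonyl carbon. As drawn, the members fall into two pairs: chloro and fluoro attach a halogen atom to C3, while trifluoromethyl and methyl attach a carbon. That carbon bears three fluorines in the one case and three hydrogens in the other. C5, C6 and C7 carry the same groups in every member.

What would one expect from these structures alone? The forecaster reasoned that the ester group would pull density out of the ring. It reasoned that the sulfur would push density into the triple bond. The forecaster judged that the barrier should fall as the ring grew poorer in electrons and rise as it grew richer. The forecaster expected that the trifluoromethyl group would give the lowest barrier, because it should withdraw strongly and donate nothing. Chlorine was expected to come next, withdrawing through the bonds and donating only weakly. Fluorine should sit somewhat above chlorine, and the forecaster argued that its donation into the ring would partly cancel its pull. The forecaster expected that the methyl group would give the highest barrier of the four, because it should donate electrons to the ring.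

How high are the barriers, then? Barriers are counted from the separated molecules; unless something else is named they are given in electronic energy, in the gas phase, at ωB97M-V/def2-TZVP//B3LYP-D3(BJ)/def2-SVP. For the sequence of the four in the calculation, the blind forecast that the barriers would rise in the order the trifluoromethyl member, the chloro member, the fluoro member and the methyl member does not hold: in rising order of the barrier in electronic energy above the separated molecules at ωB97M-V/def2-TZVP//B3LYP-D3(BJ)/def2-SVP in the gas phase: the chloro member, 21.0 kcal/mol, and the fluoro member, 21.1 kcal/mol, about the same; the methyl member, 23.1 kcal/mol, and the trifluoromethyl member, 23.2 kcal/mol, about the same. Across the series the calculation finds a range of 2.2 kcal/mol between the lowest and the highest value of the barrier in electronic energy above the separated molecules at ωB97M-V/def2-TZVP//B3LYP-D3(BJ)/def2-SVP in the gas phase in the series.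

Does the reaction energy move along with these barriers? Each product stands here against its own separate reactants: in rising order of the reaction energy in electronic energy between the separate, relaxed molecules of the two sides at ωB97M-V/def2-TZVP//B3LYP-D3(BJ)/def2-SVP in the gas phase: the fluoro member, -40.3 kcal/mol; the chloro member, -37.4 kcal/mol, and the trifluoromethyl member, -37.3 kcal/mol, and the methyl member, -36.9 kcal/mol, about the same.

What do the two new bonds look like at the saddle point? Bond orders are Wiberg bond orders in the IAO basis, at B3LYP-D3(BJ)/def2-SVP. The transition state is early in all four members. Start with the new bond at C6: in rising order of the share of its change in bond order that C6-C7 has made at the transition state: the fluoro member, 44%, and the chloro member, 48%, and the methyl member, 49%, about the same; the trifluoromethyl member, 55%. At the other new bond, C3-C5 has covered 21% of the way to its product bond order at the transition state of the fluoro member, and C3-C5 has covered 17% of the way to its product bond order at the transition state of the methyl member. Likewise, C3-C5 has covered 16% of the way to its product bond order at the transition state of the chloro member, and C3-C5 has covered 13% of the way to its product bond order at the transition state of the trifluoromethyl member.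

Which of the two has moved on in each member? At the transition state of the chloro member, C3-C5 is less advanced than C6-C7, and at the transition state of the methyl member, C3-C5 is less advanced than C6-C7. The two remaining members read alike: C6-C7 is further along than C3-C5 at the transition state of the trifluoromethyl member, and at the transition state of the fluoro member, C6-C7 is further along than C3-C5.

How long are the new contacts in these optimised structures? In rising order of the length of C6-C7 at the transition state: the trifluoromethyl member, 1.88 Å; the methyl member, 1.95 Å, and the chloro member, 1.97 Å, about the same; the fluoro member, 2.05 Å. Does the C6-C7 distance go along with the barrier? Among the four members, in every pair that differs in both, the lower barrier in electronic energy above the separated molecules at ωB97M-V/def2-TZVP//B3LYP-D3(BJ)/def2-SVP in the gas phase goes with the longer C6-C7 distance at the transition state; in one further pair the barrier differs though that distance does not. Now the C3-C5 distance. The optimised structures have a C3-C5 distance of 2.53 Å at the transition state of the fluoro member and a C3-C5 distance of 2.74 Å at the transition state of the chloro member. The remaining two have a C3-C5 distance of 2.77 Å at the transition state of the methyl member and a C3-C5 distance of 3.01 Å at the transition state of the trifluoromethyl member. Does the C3-C5 distance go along with the barrier? Among the four members, in every pair that differs in both, the lower barrier in electronic energy above the separated molecules at ωB97M-V/def2-TZVP//B3LYP-D3(BJ)/def2-SVP in the gas phase goes with the shorter C3-C5 distance at the transition state; in one further pair the barrier differs though that distance does not.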